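Which bonds have to be made and broken in `C[N:10]=[CH2:8].CN/[C:5]([NH2:2])=[NH+:6]/[NH-:4]>>[H]/[N:2]=[C:5](\NC)[NH:6][NH:4][N:10](C)[CH3:8]`? N10-N4 forms, C8-H2 forms and N2-H2 breaks. C8-N10 drops to a single bond, C5-N2 rises to a double bond and N6-C5 drops to a single bond. Reading the drawing atom by atom, H2 leaves N2 and ends on C8, which becomes a methyl carbon on N10. N6, N4 and N10 then stand in a row, three nitrogens in one chain. The second reactant carries a positive charge on N6 and a negative charge on N4; the drawn product carries neither.

The saddle point of this step and the minima on both sides were optimised at B3LYP-D3(BJ)/def2-SVP, and each further level here is a single point on those geometries. A sceptic has two things to ask before accepting any barrier. How high is the saddle point above the separated molecules? And how much does that figure depend on the level that supplied it?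

For the numbers that come now, the level is B3LYP-D3(BJ)/def2-SVP in the gas phase and the energies are given in electronic energy, unless something else is named; a barrier is counted from the separated molecules. The differences come before the barriers, and the dispersion term is the place to start. What does it do at this saddle point? At B3LYP-D3(BJ)/def2-SVP, in electronic energy, the D3(BJ) dispersion term lowers the barrier, counted from the separated molecules, by 5.9 kcal/mol. Now the level itself changes, with the optimised structures left as they are. What does the first change bring? In electronic energy in the gas phase, the change from B3LYP-D3(BJ)/def2-SVP to M06-2X/def2-TZVP//B3LYP-D3(BJ)/def2-SVP raises the barrier, counted from the separated molecules, by 10.7 kcal/mol. And the second change? In electronic energy in the gas phase, the change from B3LYP-D3(BJ)/def2-SVP to ωB97M-V/def2-TZVP//B3LYP-D3(BJ)/def2-SVP raises the barrier, counted from the separated molecules, by 10.6 kcal/mol.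

Differences alone leave the height of the saddle point open, so each level still has to give its own figure. The level of the optimisation has a barrier in electronic energy above the separated molecules at B3LYP-D3(BJ)/def2-SVP in the gas phase that comes to 29.3 kcal/mol. The single point that leaves out the dispersion term brings a barrier in electronic energy above the separated molecules at B3LYP/def2-SVP//B3LYP-D3(BJ)/def2-SVP in the gas phase that comes to 35.1 kcal/mol. The next single point carries a barrier in electronic energy above the separated molecules at M06-2X/def2-TZVP//B3LYP-D3(BJ)/def2-SVP in the gas phase that comes to 40.0 kcal/mol. The last single point brings a barrier in electronic energy above the separated molecules at ωB97M-V/def2-TZVP//B3LYP-D3(BJ)/def2-SVP in the gas phase that comes to 39.9 kcal/mol.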